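`Cl[C:10]([CH:3]=[C:2]=[O:8])=[O:1].FC(F)C[CH:7]=[O:6]>>FC(F)C[C@H:7]1[O:1][C:10](Cl)=[CH:3][C:2](=[O:8])[O:6]1`

`FC(F)(F)[C:10]([CH:3]=[C:2]=[O:8])=[O:1].FC(F)C[CH:7]=[O:6]>>FC(F)C[C@H:7]1[O:1][C:10](C(F)(F)F)=[CH:3][C:2](=[O:8])[O:6]1`

The pair shown is made of two reactions of a single class: from left to right as drawn, a [4+2] cycloaddition of an alpha-oxoketene with a carbonyl compound to a 1,3-dioxin-4-one each time.

The chloro member and the trifluoromethyl member share one left-hand partner, the aldehyde `[O:6]=[CH:7]CC(F)F`, whose carbonyl group consists of C7 and O6 and whose C7 bears a difluorinated two-carbon chain. The other left-hand partner has a ketene unit of O8, C2 and C3 in both members, with C3 bonded to the carbonyl carbon C10, which carries O1. This partner is `[O:8]=[C:2]=[CH:3][C:10](=[O:1])Cl` in the chloro member and `[O:8]=[C:2]=[CH:3][C:10](=[O:1])C(F)(F)F` in the trifluoromethyl member. Each right-hand side is a single molecule: `[O:8]=[C:2]1[CH:3]=[C:10](Cl)[O:1][C@H:7](CC(F)F)[O:6]1` in the chloro member and `[O:8]=[C:2]1[CH:3]=[C:10](C(F)(F)F)[O:1][C@H:7](CC(F)F)[O:6]1` in the trifluoromethyl member. Its six-membered ring holds two oxygen atoms and four carbon atoms. The ring runs from C7 through O1, C10, C3, C2 and O6 back to C7. In both members, O1-C7 forms and C2-O6 forms. As drawn, no pair of atoms loses its connection. O1-C10, C3-C2 and C7-O6 each drop to a single bond, and C10-C3 rises to a double bond.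

The changed group stands on C10: a chlorine atom in the chloro member, a trifluoromethyl group in the trifluoromethyl member. On the left-hand side, C10 is a carbonyl carbon; on the right-hand side, it is a ring carbon double-bonded to C3 and single-bonded to O1. The group thus sits on an atom whose bonds change on both sides. O1, an end of the new bond O1-C7, is bonded to C10, and C2, an end of the new bond C2-O6, lies two bonds from C10.

Which member has the lower, that is the more negative, reaction energy is said only for differences above 1.0 kcal/mol; the four reaction energies are electronic energies, computed at B3LYP-D3(BJ)/def2-SVP; the same structures, those optimised in the gas phase, are used in both media; both reaction energies are defined alike: the difference between the separate, relaxed molecules of the two sides, with the left-hand side subtracted.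

In the gas phase the reaction energy of the chloro member is -23.1 kcal/mol and that of the trifluoromethyl member -33.5 kcal/mol; the two differ by 10.4 kcal/mol, with the trifluoromethyl member the lower.

Taken in a conductor-like polarizable continuum model of acetonitrile, the reaction energy is -20.3 kcal/mol in the chloro member's case and -30.7 kcal/mol in the trifluoromethyl member's: a difference of 10.4 kcal/mol, and the trifluoromethyl member lies lower.

Subtracting the chloro member's reaction energy from the trifluoromethyl member's gives the energy of a formal exchange: the trifluoromethyl member's reaction forwards, the chloro member's backwards.

From the gas phase to the conductor-like model of acetonitrile, +2.8 kcal/mol is the shift of the chloro member's reaction energy and +2.8 kcal/mol that of the trifluoromethyl member's; the difference is -10.4 kcal/mol both times: unchanged to the tenth.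

Within the class (824 counted pairs from 468 reactions), signs aside, the median is 1.7 kcal/mol for a reaction energy's shift and 0.5 kcal/mol for a difference's change, and 1.1 kcal/mol bounds the change in eight pairs out of ten; 551 pairs can be ranked in the gas phase, and in the conductor-like model of acetonitrile the ranking is unchanged in 502, reversed in 1 and lost, as too close, in 48; this pair is part of that count.

For one more pair from the class, estimate the difference in the conductor-like model of acetonitrile by the one in the gas phase; eight times out of ten the two lie within 1.1 kcal/mol; of the 551 ranked pairs the ranking survives in 502; one reaction energy alone shifts by 1.7 kcal/mol in the median, at least double the 0.5 kcal/mol of a difference; the 1.1 kcal/mol reflects how the differences scatter, not how accurate the continuum model is.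

In this pair the difference is the same to the tenth at both settings, within the rule's 1.1 kcal/mol; and the trifluoromethyl member keeps the lower reaction energy from the gas phase to the conductor-like model of acetonitrile.

How often such an estimate holds was counted on some computed cases of the class; for further cases it may hold less often.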